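In the open chain `F/[CH:8]=[CH:2]/[CH:7]=[CH:5]/COC/[CH:1]=[CH:4]/Cl` a fluorine sits on C8 and a chlorine on C4, so the two halogens stand at the two ends of the chain. C8 begins a run of four carbons, C8, C2, C7 and C5, drawn with double bonds at C8-C2 and C7-C5 and a single bond at C2-C7. C5 carries a methylene group, joined through an ether oxygen to a second methylene group on C1. C1 and C4 share the third double bond of the chain. Each of C8, C2, C7, C5, C1 and C4 also bears one hydrogen, and each of the three double bonds is drawn trans.

The step as drawn is `F/[CH:8]=[CH:2]/[CH:7]=[CH:5]/COC/[CH:1]=[CH:4]/Cl>>F[C@@H:8]1[CH:2]=[CH:7][C@@H:5]2COC[C@@H:1]2[C@H:4]1Cl`. The step drawn here, read from left to right, is an intramolecular Diels-Alder reaction. Read from the drawing, C8-C4 and C5-C1 are the two new bonds. C8-C2, C7-C5 and C4-C1 each drop to a single bond, and C2-C7 rises to a double bond. The product `F[C@@H:8]1[CH:2]=[CH:7][C@@H:5]2COC[C@@H:1]2[C@H:4]1Cl` holds two fused rings: a six-membered ring of carbon atoms and a five-membered ring holding the ether oxygen. In it the fluorine and the chlorine stand on neighbouring carbons, C8 and C4.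

The drawing leaves open where the transition state lies on the path and how the two new bonds share out their change. Two conventions apply to the computed path. Unless the sentence names something else, read every energy as electronic energy at B3LYP-D3(BJ)/def2-SVP in the gas phase and every barrier as measured from the minimum at the reactant end of the path. By bond order is meant the Wiberg bond order in the IAO basis, by charge the IAO charge.

The atoms to watch are the pairs C8 with C4 and C5 with C1. 24% of the way along the stretch of the path in which the bonds change, the electronic energy at B3LYP-D3(BJ)/def2-SVP in the gas phase lies 16.5 kcal/mol above the minimum at the reactant end of the path; C8-C4 measures 2.49 Å (bond order 0.13), C5-C1 measures 2.43 Å (0.13).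

Where does the transition state lie? The transition state comes at 45% of the stretch of the path in which the bonds change. At the transition state the two forming bonds stand, on average, at 35% of their change in bond order; under 40% counts as early and over 60% as late, so it is early; the per cent of the stretch measures something else, the place on the way.

How high is it? The calculation finds a 21.0 kcal/mol barrier above the minimum at the reactant end of the path, in electronic energy at B3LYP-D3(BJ)/def2-SVP in the gas phase. Beside it stands a 25.4 kcal/mol barrier above the minimum at the reactant end of the path, in electronic energy at ωB97M-V/def2-TZVP//B3LYP-D3(BJ)/def2-SVP in the gas phase.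

Do C8-C4 and C5-C1 change together or one after the other? Along the path C5-C1 and C8-C4 change together. C5-C1 and C8-C4 are about equally far along at the transition state. The path runs in one stage.

The same pairs, C8 with C4 and C5 with C1, are the ones to read again. 73% of the way along the stretch of the path in which the bonds change, the electronic energy at B3LYP-D3(BJ)/def2-SVP in the gas phase lies 5.0 kcal/mol above the minimum at the reactant end of the path; C8-C4 measures 1.94 Å (bond order 0.75), C5-C1 measures 1.93 Å (0.76). At 73% of that stretch the path is not yet at its end: the energy there lies 44.7 kcal/mol above the minimum at the product end of the path. The calculation gives a -39.7 kcal/mol reaction energy between the minima at the two ends of the path, in electronic energy at B3LYP-D3(BJ)/def2-SVP in the gas phase.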